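In `CCC[CH2:4][OH:1].FC(F)(F)[C:8](c1ccco1)=[O:9]>>CCC[CH:4]=[O:1].FC(F)(F)[C@H:8](c1ccco1)[OH:9]`, the carbon C4 carries a propyl chain, the hydrogen H4 and the hydroxyl oxygen O1, and O1 in turn carries H1. The carbonyl carbon C8 is bonded to a trifluoromethyl group, a furan ring and the oxygen O9. No metal, acid or base is drawn on either side.

As drawn, from left to right, this step is an uncatalysed transfer of two hydrogens from an alcohol to a carbonyl group.

On the right stand the aldehyde `CCC[CH:4]=[O:1]` and the alcohol `[OH:9][C@@H:8](c1ccco1)C(F)(F)F`. To reach them, H4 must pass from C4 to C8 and H1 must pass from O1 to O9, so H4-C8 and H1-O9 form while H4-C4 and O1-H1 break. C4-O1 rises to a double bond and C8-O9 drops to a single bond.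

The forecaster pictured both hydrogens moving in a single cyclic motion, one as a hydride and one as a proton. The forecaster reasoned that the trifluoromethyl group pulls electron density from C8 and raises the energy of the ketone relative to its reduced alcohol. The forecaster judged that effect stronger than the conjugation the furan ring gives up. The forecaster thought the fluorines should also stabilise the new hydroxyl group. The forecaster concluded that the step should run downhill. The forecaster assumed that moving a hydride between two carbons is intrinsically costly with no metal or acid to polarise the carbonyl. The electron-poor ketone was thought to ease that cost without removing it.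

Two questions now stand open: how high the saddle point lies, and where the step ends. The level is ωB97M-V/def2-TZVP//B3LYP-D3(BJ)/def2-SVP in the gas phase, the energies are given in electronic energy and a barrier is counted from the separated molecules, unless something else is named.

For the climb from the two molecules to the saddle point, the calculation gives a 24.8 kcal/mol barrier at ωB97M-V/def2-TZVP//B3LYP-D3(BJ)/def2-SVP in the gas phase, in electronic energy, above the separated molecules. The blind forecast of 33.0 kcal/mol for the barrier in electronic energy above the separated molecules at ωB97M-V/def2-TZVP//B3LYP-D3(BJ)/def2-SVP in the gas phase came out 8.2 kcal/mol too high.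

The same structures can be taken to other levels. One set of structures, the saddle point and the minima on both sides as optimised at B3LYP-D3(BJ)/def2-SVP, gives a barrier in electronic energy above the separated molecules in the gas phase of 16.6 kcal/mol at B3LYP-D3(BJ)/def2-SVP, 27.9 kcal/mol at B3LYP/6-31G(d), 22.4 kcal/mol at M06-2X/6-31G(d), 24.1 kcal/mol at M06-2X/def2-TZVP and 24.8 kcal/mol at ωB97M-V/def2-TZVP.

The level of the geometries serves as the reference for three shifts. In electronic energy in the gas phase, the change from B3LYP-D3(BJ)/def2-SVP to B3LYP/6-31G(d)//B3LYP-D3(BJ)/def2-SVP raises the barrier, counted from the separated molecules, by 11.3 kcal/mol. Again from that starting point, in electronic energy in the gas phase, the change from B3LYP-D3(BJ)/def2-SVP to M06-2X/6-31G(d)//B3LYP-D3(BJ)/def2-SVP raises the barrier, counted from the separated molecules, by 5.8 kcal/mol. From that starting point as well, in electronic energy in the gas phase, the change from B3LYP-D3(BJ)/def2-SVP to M06-2X/def2-TZVP//B3LYP-D3(BJ)/def2-SVP raises the barrier, counted from the separated molecules, by 7.5 kcal/mol.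

Now to where the step leads. The step yields a reaction energy of -7.0 kcal/mol at ωB97M-V/def2-TZVP//B3LYP-D3(BJ)/def2-SVP in the gas phase, in electronic energy, between the minima at the two ends of the path. The same path shows a reaction energy of -5.0 kcal/mol at B3LYP-D3(BJ)/def2-SVP in the gas phase, in electronic energy, between the minima at the two ends of the path. The two sides show a reaction energy of -4.4 kcal/mol at ωB97M-V/def2-TZVP//B3LYP-D3(BJ)/def2-SVP in the gas phase, in electronic energy, between the separate, relaxed molecules of the two sides. The blind forecast of -8.0 kcal/mol for the reaction energy in electronic energy between the separate, relaxed molecules of the two sides at ωB97M-V/def2-TZVP//B3LYP-D3(BJ)/def2-SVP in the gas phase came out 3.6 kcal/mol too low.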